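The drawing, for later me: `C(C)(N1[CH2:3]N(CSC1=S)CC(=O)O)C.C1(=O)[N:2]([O:9])C(c2ccccc12)=O>>C(C)(C)N1C(=S)SCN(CC(O)=O)[CH:3]1.c12c(cccc1)C(=O)[N:2]([OH:9])C2=O`. The substrate is a six-membered ring holding two nitrogens, one sulfur and three carbons. C3 is the ring methylene between the two nitrogens. The thiocarbonyl carbon sits next to the nitrogen with the isopropyl group, and the other nitrogen bears the carboxymethyl arm. In the phthalimide oxyl, O9 sits on the imide nitrogen N2. Comparing the two sides, C3-H3 breaks and H3-O9 forms, C3 is left as a carbon radical, and O9 ends up as a hydroxyl oxygen.

Read left to right, the step is a hydrogen atom transfer to the phthalimide N-oxyl radical.

The forecaster had the drawings, the bonds that change, the method and the questions, but no number. The forecaster reasoned that the lone pair of the amine nitrogen would be the main activator of C3. The other nitrogen should help less, since its lone pair was thought to be delocalised into the thiocarbonyl group. The forecaster judged the carbon-hydrogen bond at C3 to be fairly weak and close in strength to the new oxygen-hydrogen bond, and it pictured H3 about equally shared between C3 and O9. The oxyl should be electrophilic because of its two carbonyl groups, and charge flowing toward it should stabilise the transition state. That polar help should hold the barrier down. Loss of stretching zero-point energy should lower the barrier too, and tightening of the soft modes should raise it a little. The forecaster inferred that the two bonds to H3 would come out close in length at the transition state.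

Time for energies: barriers count from the two partners' complex, as gas-phase free energy (Grimme's treatment of low modes, 298 K, 1 atm). The source of energies and coordinates is a neural network potential, OrbMol v2. The potential aims to copy ωB97M-V with def2-TZVPD. A small network taught on like steps at the potential's target DFT level adjusted the electronic energies and left the geometries unchanged.

The climb comes out as a barrier of 13.9 kcal/mol, and the blind guess of 10.0 kcal/mol for the barrier turned out 3.9 kcal/mol too low. The step also carries a 3.0 kcal/mol reaction energy between the two end minima, the products staying together as one complex. The start is one located arrangement of the partners, in one conformer, which need not be the lowest.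

Now the geometry. The computation returns an N2-O9 length of 1.25 Å at the start of the path, N2-O9 at 1.33 Å at the saddle point and N2-O9 at 1.36 Å in the path's last minimum.

On the carbon side, the optimised structures show a C3-H3 distance of 1.10 Å at the reactant end and C3-H3 at 1.27 Å at the saddle point. The forecast of 1.26 Å for C3-H3 was 0.01 Å too short.

The oxygen side has an H3-O9 distance of 0.99 Å at the product end of the path and H3-O9 at 1.32 Å in the transition state. The guess of 1.27 Å for H3-O9 was 0.05 Å too short. Thermal terms stem from the potential without the correction.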